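Let us put one molecule on the board and look at the two ways it can come apart. We start from `C[C@@:8]1(C(F)(F)F)[CH2:6][C:4](=O)[O:7]1`. Its ring runs from O7 to C8, on to C6, on to C4 and back to O7. C8 carries the methyl group and the trifluoromethyl group, C6 is a methylene, and C4 carries the carbonyl oxygen. Each path breaks two bonds of this ring and ends in two separate molecules. What differs is which two.

On the loss of carbon dioxide path the reaction reads `C[C@@:8]1(C(F)(F)F)[CH2:6][C:4](=O)[O:7]1>>C[C:8](C(F)(F)F)=[CH2:6].O=[C:4]=[O:7]`. Here C6-C4 breaks and C8-O7 breaks, while C6-C8 rises to a double bond and O7-C4 rises to a double bond. The products are `C=C(C)C(F)(F)F` and `O=C=O`.

On the loss of a ketene path the roles swap, and the reaction reads `C[C@@:8]1(C(F)(F)F)[CH2:6][C:4](=O)[O:7]1>>C[C:8](C(F)(F)F)=[O:7].O=[C:4]=[CH2:6]`. Now C6-C8 breaks and O7-C4 breaks, while C6-C4 rises to a double bond and C8-O7 rises to a double bond. The products are `C[C:8](=[O:7])C(F)(F)F` and `C=C=O`. C8 keeps its methyl and trifluoromethyl groups on both paths. It ends as an alkene carbon on the one and as a carbonyl carbon on the other.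

So we have questions for the board. How far have the breaking bonds come at each transition state? How evenly do they move? How high is each barrier, and what separates the two paths?

One word on the bonds: by bond order is meant the Wiberg bond order in the IAO basis, at B3LYP-D3(BJ)/def2-SVP. We walk the loss of carbon dioxide path to its saddle point, with our eyes on the two ring bonds being given up. There C6-C4 has covered 45% of the way to its product bond order at the transition state of the loss of carbon dioxide path, and C8-O7 has covered 77% of the way to its product bond order. For the pair, the two breaking bonds have made 61% of their change in bond order on average.

Now for the height of this saddle point, and here what follows is electronic energy at ωB97M-V/def2-TZVP on geometries from B3LYP-D3(BJ)/def2-SVP in the gas phase wherever nothing else is named, with each barrier counted from the reactant at its lowest located minimum. In the calculation this path has a 40.0 kcal/mol barrier in electronic energy above the reactant at its lowest located minimum at B3LYP-D3(BJ)/def2-SVP in the gas phase on the loss of carbon dioxide path.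

We go back to the same reactant and take the other pair of ring bonds. At this saddle point C6-C8 has covered 60% of the way to its product bond order at the transition state of the loss of a ketene path, and O7-C4 has covered 68% of the way to its product bond order. For this pair, the two breaking bonds have made 64% of their change in bond order on average. The computed structure on this path comes with a 55.9 kcal/mol barrier in electronic energy above the reactant at its lowest located minimum at B3LYP-D3(BJ)/def2-SVP in the gas phase on the loss of a ketene path.

We now set the two saddle points against each other: from the loss of carbon dioxide path to the loss of a ketene path the barrier in electronic energy above the reactant at its lowest located minimum at ωB97M-V/def2-TZVP//B3LYP-D3(BJ)/def2-SVP in the gas phase goes up by 13.7 kcal/mol, from 45.3 kcal/mol to 59.0 kcal/mol. The verdict of the calculation is plain, as the loss of carbon dioxide path is favoured over the loss of a ketene path, of the paths computed.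

Where do the two transition states stand along their paths? We find that the transition state is late in both paths, and the mean share of their change in bond order that the two breaking bonds have made at the transition state of the loss of carbon dioxide path, 61%, and that at the transition state of the loss of a ketene path, 64%, are about the same.

How evenly do the breaking bonds move within each one? The synchronicity at the transition state of the loss of carbon dioxide path, 0.74, is smaller than that at the transition state of the loss of a ketene path, 0.94.

Which bond is out in front on the loss of carbon dioxide path? C8-O7 is further along than C6-C4 at the transition state of the loss of carbon dioxide path.

That leaves the two product sides, once the fragments have separated. What do they come to? The reaction energy in electronic energy between the separate, relaxed molecules of the two sides at ωB97M-V/def2-TZVP//B3LYP-D3(BJ)/def2-SVP in the gas phase on the loss of carbon dioxide path, -8.2 kcal/mol, is lower than that on the loss of a ketene path, 33.9 kcal/mol.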